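`C[c:7]1[n:1][n:9][cH:5][n:3][n:6]1.O=[N+]([O-])/[CH:10]=[CH:11]/C1CC1>>C[C@:7]12[N:1]=[N:9][C@H:5]([N:3]=[N:6]1)[C@H:10]([N+](=O)[O-])[C@H:11]2C1CC1`

`C[c:7]1[n:1][n:9][cH:5][n:3][n:6]1.CC/[CH:11]=[CH:10]/[N+](=O)[O-]>>CC[C@H:11]1[C@@:7]2(C)[N:1]=[N:9][C@H:5]([N:3]=[N:6]2)[C@@H:10]1[N+](=O)[O-]`

The two reactions shown share their class: either one, taken from left to right as drawn, is a Diels-Alder reaction of an azine with an alkene or allene.

Both the cyclopropyl member and the ethyl member use the same ring partner, and in both the alkene carries a nitro group on C10. On the left-hand side of each scheme stand two molecules. One is that ring, six-membered, with four nitrogens and two carbons, a methyl group on C7 and a hydrogen on C5. The other is the alkene, with its double bond between C10 and C11. On the right-hand side stands one molecule, a cage: C7 and C5 are linked by three bridges of two atoms each, N1 and N9, N6 and N3, C11 and C10.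

The right-hand side has two bonds that the left-hand side lacks: C7-C11 forms and C5-C10 forms. C11-C10 drops to a single bond. In the old ring, C7-N1, C7-N6, N9-C5 and N3-C5 each drop to a single bond, while N1-N9 and N6-N3 each rise to a double bond.

The one group that is changed is the substituent on C11: a cyclopropyl ring in the cyclopropyl member, an ethyl group in the ethyl member. On the left-hand side it sits on the alkene carbon C11, directly on an atom whose bonds change. On the right-hand side it sits on that same C11, now bonded to C7 and C10.

Either member's reaction energy is a difference between the separate, relaxed molecules of the two sides: right-hand side less left-hand side; the structures of reactants and products were optimised once, at B3LYP-D3(BJ)/def2-SVP, and both levels use them; what is compared throughout is the electronic reaction energy in the gas phase; two reaction energies within 1.0 kcal/mol of each other are too close to call; otherwise the more negative one is named as the lower.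

At B3LYP-D3(BJ)/def2-SVP, -17.3 kcal/mol is computed as the reaction energy of the cyclopropyl member, -18.2 kcal/mol as that of the ethyl member; neither is named as the lower, since 0.9 kcal/mol is too close to call.

The reaction energies at B3LYP-D3(BJ)/def2-TZVP are -10.3 kcal/mol (the cyclopropyl member) and -11.9 kcal/mol (the ethyl member): a difference of 1.6 kcal/mol, and the ethyl member lies lower.

Subtracting the cyclopropyl member's reaction energy from the ethyl member's gives the energy of a formal exchange: the ethyl member's reaction forwards, the cyclopropyl member's backwards.

The cyclopropyl member's reaction energy shifts by +7.0 kcal/mol between B3LYP-D3(BJ)/def2-SVP and B3LYP-D3(BJ)/def2-TZVP; the ethyl member's shifts by +6.3 kcal/mol; the difference was -0.9 kcal/mol and becomes -1.6 kcal/mol: a change of 0.7 kcal/mol.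

Within the class (319 counted pairs from 277 reactions), this change of level shifts a reaction energy by 5.9 kcal/mol and the difference within a pair by 0.6 kcal/mol, median sizes; in eight pairs out of ten the difference changes by at most 1.2 kcal/mol; for the 233 pairs that can be ranked at B3LYP-D3(BJ)/def2-SVP, the ranking at B3LYP-D3(BJ)/def2-TZVP is the same in 206, reversed in none and too close to call in 27; this pair was itself counted for the class.

On a further pair from this class, carry the difference at B3LYP-D3(BJ)/def2-SVP over unchanged; eight times out of ten the difference at B3LYP-D3(BJ)/def2-TZVP lies within 1.2 kcal/mol of that; the ranking is kept in 206 of 233 ranked pairs; a difference changes by 0.6 kcal/mol in the median, a reaction energy on its own shifts by 5.9 kcal/mol: at least twice as much; the counts compare one setting with the other and give no verdict on either level.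

This pair's own difference changes by 0.7 kcal/mol between the two settings, within the rule's 1.2 kcal/mol; at B3LYP-D3(BJ)/def2-SVP no lower member can be named, while at B3LYP-D3(BJ)/def2-TZVP the ethyl member lies lower.

How often such an estimate holds was counted on some computed cases of the class; for further cases it may hold less often.

For steps of this kind the more reliable ωB97M-V/def2-TZVP puts the reaction energy about 10 kcal/mol lower than B3LYP-D3(BJ)/def2-TZVP does.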